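`CCO[C@H:7](C)[CH2:6][O:3][CH:1]=[O:9]`

What does replacing the ethoxy group on C7 by a methoxymethyl group do to the barrier and to the transition state of this ester cleavage?

The two reactants differ in one group: C7 carries an ethoxy group in the ethoxy member and a methoxymethyl group in the methoxymethyl member. The ethoxy member is drawn as `CCO[C@H:7](C)[CH2:6][O:3][CH:1]=[O:9]>>CCO[C:7](C)=[CH2:6].[O:3]=[CH:1][OH:9]`. The methoxymethyl member is drawn as `COC[C@@H:7](C)[CH2:6][O:3][CH:1]=[O:9]>>COC[C:7](C)=[CH2:6].[O:3]=[CH:1][OH:9]`. Each drawing says the same thing. C7 also carries a methyl group and H7, and C6 links it to O3 of the ester group. H7 leaves C7 and lands on O9, the carbonyl oxygen, so H7-O9 forms and H7-C7 breaks. C6-O3 breaks as well. C7-C6 rises to a double bond, O3-C1 rises to a double bond and C1-O9 drops to a single bond. At the transition state the reacting atoms form a ring of six atoms. The varied group sits directly on C7, an atom that loses a bond in this step.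

Two things are open. How high is the barrier with each group? And what happens to the bonds at the transition state when the group on C7 changes?

For the energies, the level is ωB97M-V/def2-TZVP//B3LYP-D3(BJ)/def2-SVP in the gas phase and the energies are given in electronic energy, unless something else is named; a barrier is counted from the reactant at its lowest located minimum. In the calculation, from the methoxymethyl member to the ethoxy member the barrier in electronic energy above the reactant at its lowest located minimum at ωB97M-V/def2-TZVP//B3LYP-D3(BJ)/def2-SVP in the gas phase goes up by 5.5 kcal/mol, from 53.9 kcal/mol to 59.4 kcal/mol.

Now the two transition states, bond by bond. The group stands on C7. The bond to ask about next is H7-C7, the one that C7 loses. How long is it at each saddle point? In the optimised structures, H7-C7 at the transition state of the ethoxy member, 1.26 Å, is shorter than that bond at the transition state of the methoxymethyl member, 1.30 Å. Then H7 has to reach O9. What distance does H7-O9 show at each saddle point? On the receiving side, H7-O9 at the transition state of the methoxymethyl member, 1.33 Å, is shorter than that bond at the transition state of the ethoxy member, 1.40 Å.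

The third bond, C6-O3, and the overall change in bonding remain. Bond orders are Wiberg bond orders in the IAO basis, at B3LYP-D3(BJ)/def2-SVP. Across the step, the two members are about the same in the C6-O3 distance, the mean share of their change in bond order that the three forming and breaking bonds have made and the synchronicity, all at the transition state. Along the path, the transition state is central in both members.

Where does each step end? Both give `O=CO`, and the other product is `C=C(C)OCC` from the ethoxy member and `C=C(C)COC` from the methoxymethyl member. The calculation finds that the reaction energy in electronic energy between the separate, relaxed molecules of the two sides at ωB97M-V/def2-TZVP//B3LYP-D3(BJ)/def2-SVP in the gas phase for the methoxymethyl member, 16.3 kcal/mol, is higher than that for the ethoxy member, 9.3 kcal/mol.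

A second pair of barriers comes from the method used for the geometries: the barrier in electronic energy above the reactant at its lowest located minimum at B3LYP-D3(BJ)/def2-SVP in the gas phase for the methoxymethyl member, 50.4 kcal/mol, is lower than that for the ethoxy member, 54.3 kcal/mol.

Which distance at the transition state goes along with the barrier in this pair?

In this pair the lower barrier in electronic energy above the reactant at its lowest located minimum at ωB97M-V/def2-TZVP//B3LYP-D3(BJ)/def2-SVP in the gas phase goes with the shorter H7-O9 distance at the transition state.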